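`N#Cc1ccc([N:8]=[N+:6]=[N-:3])cc1.C[C:2]([N+](=O)[O-])=[CH2:7]`

Bonds to make: N8-C7 and N3-C2. No bond breaks outright: C7-C2 drops to a single bond, and N8-N6 drops to a single bond too. Reading the drawing, the terminal azide nitrogen N3 goes onto C2, the carbon that carries the nitro and methyl groups. N8, the nitrogen that carries the aryl ring with its cyano group, goes onto the methylene end C7. The whole step is `N#Cc1ccc([N:8]=[N+:6]=[N-:3])cc1.C[C:2]([N+](=O)[O-])=[CH2:7]>>C[C@@:2]1([N+](=O)[O-])[N:3]=[N:6][N:8](c2ccc(C#N)cc2)[CH2:7]1`. The product `C[C@:2]1([N+](=O)[O-])[CH2:7][N:8](c2ccc(C#N)cc2)[N:6]=[N:3]1` holds a five-membered ring made of C2, N3, N6, N8 and C7.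

Now the thing to get straight for later. This step has one saddle point, so what number do I write down as its barrier? What happens to that number when the kind of energy changes? What happens when the method changes on the same structures, and what happens when a continuum medium comes in?

What follows is electronic energy at ωB97M-V/def2-TZVP on geometries from B3LYP-D3(BJ)/def2-SVP in the gas phase wherever nothing else is named, with each barrier counted from the separated molecules. For this step the calculation has a barrier in electronic energy above the separated molecules at ωB97M-V/def2-TZVP//B3LYP-D3(BJ)/def2-SVP in the gas phase that comes to 17.9 kcal/mol.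

Start with the kind of energy and go one term at a time. Zero-point energy is the vibrational energy a molecule keeps even in its lowest vibrational state. With that term included, the step shows a barrier in electronic energy with zero-point energy above the separated molecules at ωB97M-V/def2-TZVP//B3LYP-D3(BJ)/def2-SVP in the gas phase that comes to 18.8 kcal/mol. Next comes a barrier in enthalpy above the separated molecules at ωB97M-V/def2-TZVP//B3LYP-D3(BJ)/def2-SVP in the gas phase that comes to 18.4 kcal/mol. The step to free energy brings a barrier in free energy (harmonic, 1 atm) above the separated molecules at ωB97M-V/def2-TZVP//B3LYP-D3(BJ)/def2-SVP in the gas phase that comes to 31.5 kcal/mol. Handling the low modes differently gives a barrier in free energy (low modes after Grimme, 1 atm) above the separated molecules at ωB97M-V/def2-TZVP//B3LYP-D3(BJ)/def2-SVP in the gas phase that comes to 32.5 kcal/mol. The switch of standard state brings a barrier in free energy (harmonic, 1 M) above the separated molecules at ωB97M-V/def2-TZVP//B3LYP-D3(BJ)/def2-SVP in the gas phase that comes to 29.6 kcal/mol, and the same switch with the low modes handled the other way gives a barrier in free energy (low modes after Grimme, 1 M) above the separated molecules at ωB97M-V/def2-TZVP//B3LYP-D3(BJ)/def2-SVP in the gas phase that comes to 30.6 kcal/mol.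

Now keep the structures and swap the method. Keeping the structures of the saddle point and of the minima on both sides as B3LYP-D3(BJ)/def2-SVP gave them, the barrier in electronic energy above the separated molecules in the gas phase is 12.4 kcal/mol at B3LYP-D3(BJ)/def2-SVP, 18.6 kcal/mol at B3LYP/6-31G(d), 20.3 kcal/mol at M06-2X/def2-TZVP, 20.4 kcal/mol at ωB97X-D/def2-TZVP and 17.9 kcal/mol at ωB97M-V/def2-TZVP.

Next, each method against the one that made the geometries. Set against B3LYP-D3(BJ)/def2-SVP, B3LYP/6-31G(d)//B3LYP-D3(BJ)/def2-SVP raises the barrier, counted from the separated molecules, by 6.2 kcal/mol, both in electronic energy in the gas phase. Set against B3LYP-D3(BJ)/def2-SVP, M06-2X/def2-TZVP//B3LYP-D3(BJ)/def2-SVP raises the barrier, counted from the separated molecules, by 7.9 kcal/mol, both in electronic energy in the gas phase. Set against B3LYP-D3(BJ)/def2-SVP, ωB97X-D/def2-TZVP//B3LYP-D3(BJ)/def2-SVP raises the barrier, counted from the separated molecules, by 8.0 kcal/mol, both in electronic energy in the gas phase.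

Last come the continuum models, one medium at a time. Going from the gas phase to a conductor-like polarizable continuum model of acetonitrile at B3LYP-D3(BJ)/def2-SVP, in electronic energy, moves the barrier, counted from the separated molecules, by 0.2 kcal/mol, which counts as about the same, and going from the gas phase to the SMD (solvation model based on density) continuum model of acetonitrile at B3LYP-D3(BJ)/def2-SVP, in electronic energy, lowers the barrier, counted from the separated molecules, by 1.4 kcal/mol. Going from the gas phase to a conductor-like polarizable continuum model of toluene at B3LYP-D3(BJ)/def2-SVP, in electronic energy, moves the barrier, counted from the separated molecules, by 0.2 kcal/mol, which counts as about the same, and going from the gas phase to the SMD (solvation model based on density) continuum model of toluene at B3LYP-D3(BJ)/def2-SVP, in electronic energy, lowers the barrier, counted from the separated molecules, by 1.1 kcal/mol.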